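The question: for the step `C[c:2]1[n:1][n:4][n:7](-c2ccc(C3CCC3)cc2)[n:3]1>>C[C:2]#[N+:3][N-:7]c1ccc(C2CCC2)cc1.[N:1]#[N:4]`, which bonds change, in what sequence, and how high is the barrier?

The methyl group sits on C2, and the aryl group, with a cyclobutyl ring at its para position, sits on N7. The ring has five members, one carbon and four nitrogens. N3 stands between C2 and N7, and N1 is bonded to N4. The bonds C2-N1 and N7-N4 break. N1 and N4 leave as `N#N`, and C2, N3 and N7 remain in `CC#[N+][N-]c1ccc(C2CCC2)cc1`. As drawn, from left to right, this step is a loss of dinitrogen from a 2,5-disubstituted tetrazole to a nitrile imine.

The forecaster reasoned that the ring's stabilization would have to be sacrificed before the triple bond of dinitrogen was fully gained. It reasoned that this sacrifice would fix the height of the barrier. The forecaster judged that the methyl group and the aryl group should ease the step only mildly. The cyclobutyl ring would be a spectator. The forecaster argued that N7-N4 should be the weaker bond, while C2-N1 would keep partial double-bond character. It expected N7-N4 to lengthen first and C2-N1 to lag. The forecaster assumed that the products would lie above the reactant in electronic energy, so the transition state should resemble the products and sit late on the path. It expected one continuous stage through a single saddle, with no hidden intermediate.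

For the calculation, energies are given in electronic energy at B3LYP-D3(BJ)/def2-SVP in the gas phase, unless something else is named, and a barrier is counted from the minimum at the reactant end of the path. Throughout, the charges are IAO charges and the bond orders are of Wiberg's kind, in the IAO basis.

Start with the ring bonds C2-N1 and N7-N4 in the calculation: at 3% of the stretch of the path in which the bonds change the electronic energy at B3LYP-D3(BJ)/def2-SVP in the gas phase is 12.4 kcal/mol above the minimum at the reactant end of the path, with C2-N1 at 1.37 Å (bond order 1.27), N7-N4 at 1.47 Å (1.13).

Do the bonds change together or one after the other? The blind forecast that N7-N4 would change before C2-N1 along the path holds: along the path N7-N4 changes before C2-N1. In detail, N7-N4 reaches half of its change at 32% of the stretch of the path in which the bonds change, and C2-N1 reaches half of its change at 55% of that stretch. On the shape of the path, the blind forecast that the path would run in one stage holds: along the path the bonds change in one stage.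

Now look again at C2-N1 and N7-N4: at 51% of the stretch of the path in which the bonds change the electronic energy at B3LYP-D3(BJ)/def2-SVP in the gas phase is 37.6 kcal/mol above the minimum at the reactant end of the path, with C2-N1 at 1.62 Å (bond order 0.77), N7-N4 at 2.13 Å (0.41).

At 51% of that stretch the path is not yet at its end: the energy there lies 18.1 kcal/mol above the minimum at the product end of the path. The step comes with a 19.5 kcal/mol reaction energy in electronic energy between the minima at the two ends of the path at B3LYP-D3(BJ)/def2-SVP in the gas phase.

Where does the transition state lie? The transition state lies at 60% of the stretch of the path in which the bonds change. The blind forecast that the transition state would be late holds: judged by how far the bond changes have come, the transition state is late.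

How high is the barrier? The calculation gives a 39.5 kcal/mol barrier in electronic energy above the minimum at the reactant end of the path at B3LYP-D3(BJ)/def2-SVP in the gas phase. Beside it stands a 47.4 kcal/mol barrier in electronic energy above the minimum at the reactant end of the path at ωB97M-V/def2-TZVP//B3LYP-D3(BJ)/def2-SVP in the gas phase. The blind forecast of 40.0 kcal/mol for the barrier in electronic energy above the minimum at the reactant end of the path at B3LYP-D3(BJ)/def2-SVP in the gas phase was 0.5 kcal/mol too high, which counts as a hit.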